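`Clc1ccccc1[C:4]#[N+:6][O-:5].FC(F)(F)[C:2]#[C:8]C(F)(F)F`

Five atoms make up the ring in which the bonds change: C4, N6 and O5 from one molecule, C2 and C8 from the other. The reaction as drawn is `Clc1ccccc1[C:4]#[N+:6][O-:5].FC(F)(F)[C:2]#[C:8]C(F)(F)F>>FC(F)(F)[c:2]1[c:4](-c2ccccc2Cl)[n:6][o:5][c:8]1C(F)(F)F`. The step drawn here, read from left to right, is a 1,3-dipolar cycloaddition of a nitrile oxide to an alkyne.

Start with the left side of the drawing. In the molecule holding C4, that carbon is triple-bonded to N6, N6 carries the positive charge, and O5 sits on N6 with the negative charge. C4 also holds a benzene ring, with a chlorine on the ring carbon next to the point of attachment. In the molecule holding C2, that carbon shares a triple bond with C8, and each of the two carries a trifluoromethyl group, so the two alkyne carbons are alike as drawn.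

On the right side of the drawing these atoms are closed into a ring: O5 is bonded to N6, N6 to C4, C4 to C2, C2 to C8, and C8 back to O5. The chlorinated benzene ring stays on C4, and the trifluoromethyl groups stay on C2 and C8. Two bonds have to be made: C4-C2 forms, and O5-C8 forms. Of the bonds drawn on the left, C4-N6 and C2-C8 are triple; on the right both are ring bonds, and N6-O5 is a ring bond as well.

For the energies, the setting, unless another is named: electronic energy, B3LYP-D3(BJ)/def2-SVP, the gas phase, with a barrier measured from the complex of the two partners. For the bonds, by bond order is meant the Wiberg bond order in the IAO basis, by charge the IAO charge. Along the path the bonds change in one stage.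

Where does the transition state lie? The transition state lies at 29% of the stretch of the path in which the bonds change. How high does the climb go? The computed answer is a barrier of 11.9 kcal/mol in electronic energy above the complex of the two partners at B3LYP-D3(BJ)/def2-SVP in the gas phase. Beside it stands a barrier of 13.3 kcal/mol in electronic energy above the complex of the two partners at ωB97M-V/def2-TZVP//B3LYP-D3(BJ)/def2-SVP in the gas phase. How far have the two forming bonds come at that point? The two forming bonds have made 19% of their change in bond order at the transition state, on average: by that measure (under 40% early, over 60% late) it is early; where it lies on the way, in per cent of the stretch, is another measure.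

Now look again at the pairs C4 and C2, O5 and C8. 51% into the stretch of the path in which the bonds change, the electronic energy at B3LYP-D3(BJ)/def2-SVP in the gas phase stands at 5.3 kcal/mol above the complex of the two partners; C4-C2 is 2.02 Å long (bond order 0.54), O5-C8 is 1.97 Å long (0.49). What do C4-C2 and O5-C8 look like at the next point to check? 97% into that stretch the energy stands at -52.3 kcal/mol; C4-C2 is 1.52 Å long (bond order 1.13), O5-C8 is 1.42 Å long (1.08). The point at 97% of that stretch is not the path's end: its energy stands 23.4 kcal/mol above the minimum at the product end of the path. For the whole step the calculation gives a -75.7 kcal/mol reaction energy in electronic energy between the minima at the two ends of the path at B3LYP-D3(BJ)/def2-SVP in the gas phase.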